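`FC(F)(F)[C:1](C(F)(F)F)=[O+:4][O-:2].Fc1ccccc1C[OH:5]`

Two bonds have to form here, C1-O5 and O2-H5, and one has to break, O5-H5, in the step `FC(F)(F)[C:1](C(F)(F)F)=[O+:4][O-:2].Fc1ccccc1C[OH:5]>>Fc1ccccc1C[O:5][C:1](C(F)(F)F)(C(F)(F)F)[O:4][OH:2]`. On the left stand two molecules. In the first, C1 carries two trifluoromethyl groups and a double bond to O4; O4 bears a formal positive charge and is joined to O2, which bears a formal negative charge. In the second, O5 is the oxygen of a hydroxyl group: it holds H5 and is joined to a methylene carbon, and that carbon is bonded to a benzene ring with a fluorine on the neighbouring ring carbon. On the right stands a single molecule. There C1 has four single bonds, to O5, to O4 and to the carbons of the two trifluoromethyl groups. O4 is still joined to O2, and O2 now holds the former H5. In the drawing C1-O4 drops to a single bond, and the formal charges on O4 and O2 are gone. The ring, its fluorine and the trifluoromethyl groups are drawn alike on both sides.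

The step drawn here, read from left to right, is an addition of the O-H bond of a single water or alcohol molecule across a carbonyl oxide, computed in the gas phase.

From here on, energies are given in electronic energy at B3LYP-D3(BJ)/def2-SVP in the gas phase and a barrier is counted from the complex of the two partners, unless something else is named. Throughout, by bond order is meant the Wiberg bond order in the IAO basis.

How high is the barrier for this passage of H5 from O5 to O2 and the attachment of O5 to C1? The climb comes to a 2.7 kcal/mol barrier at B3LYP-D3(BJ)/def2-SVP in the gas phase, in electronic energy, above the complex of the two partners. Beside it stands a 2.8 kcal/mol barrier at ωB97M-V/def2-TZVP//B3LYP-D3(BJ)/def2-SVP in the gas phase, in electronic energy, above the complex of the two partners.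

Where on the path does the transition state lie? The transition state lies at 38% of the stretch of the path in which the bonds change. Judged by how far the bond changes have come at the transition state, 22% on average (under 40% early, over 60% late), the transition state is early; the per cent of the stretch says where it lies on the way, which is another measure.

How long are C1-O5, O2-H5 and O5-H5 at the transition state, and what bond orders do they carry? 38% into the stretch of the path in which the bonds change, the electronic energy at B3LYP-D3(BJ)/def2-SVP in the gas phase stands at 2.7 kcal/mol above the complex of the two partners; C1-O5 is 2.01 Å long (bond order 0.32), O2-H5 is 1.63 Å long (0.18), O5-H5 is 1.03 Å long (0.69).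

How do O2-H5 and O5-H5 compare at that point? O2-H5 and O5-H5 are about equally far along at the transition state.

The path has a single stage. Further along the path, what has become of C1-O5, O2-H5 and O5-H5? 95% into the stretch of the path in which the bonds change, the electronic energy at B3LYP-D3(BJ)/def2-SVP in the gas phase stands at 34.4 kcal/mol below the complex of the two partners; C1-O5 is 1.46 Å long (bond order 0.94), O2-H5 is 0.98 Å long (0.78), O5-H5 is 1.76 Å long (0.08). From the point at 95% of that stretch the energy has 14.7 kcal/mol yet to fall to the minimum at the product end of the path. The calculation gives a -49.1 kcal/mol reaction energy at B3LYP-D3(BJ)/def2-SVP in the gas phase, in electronic energy, between the minima at the two ends of the path.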